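I start from the drawing: `C[Si](C)(C)/[CH:3]=[CH:4]/[CH2:1][B:6]1OCCO1>>C[Si](C)(C)[C@@H:3]([CH:4]=[CH2:1])[B:6]1OCCO1`. B6-C3 has to form and B6-C1 has to break. C1-C4 rises to a double bond. C4-C3 drops to a single bond. Boron travels from one end of the three-carbon chain to the other. As drawn, from left to right, this step is a 1,3-borotropic shift of an allylboron compound.

The trimethylsilyl group stands on C3 on both sides of the arrow. In the product C3 holds silicon, boron, C4 and one hydrogen. The ring with its two oxygens has five atoms and stays whole. That settles the structures. Now my questions. How high is the saddle point? How far does its number move from one kind of energy to the next? From which minimum do I count it?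

I fix the convention before any number. The level is ωB97M-V/def2-TZVP//B3LYP-D3(BJ)/def2-SVP in the gas phase and the energies are given in electronic energy, unless something else is named; a barrier is counted from the reactant at its lowest located minimum. The calculation gives the step a barrier of 37.6 kcal/mol in electronic energy above the reactant at its lowest located minimum at ωB97M-V/def2-TZVP//B3LYP-D3(BJ)/def2-SVP in the gas phase. That is my base number.

Next the step carries a barrier of 36.8 kcal/mol in electronic energy with zero-point energy above the reactant at its lowest located minimum at ωB97M-V/def2-TZVP//B3LYP-D3(BJ)/def2-SVP in the gas phase. Going from electronic energy to electronic energy with zero-point energy at B3LYP-D3(BJ)/def2-SVP in the gas phase moves the barrier, counted from the reactant at its lowest located minimum, by 0.8 kcal/mol, which counts as about the same.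

The enthalpy of activation is the difference in enthalpy between the saddle point and the reactant, which is electronic energy plus the zero-point and thermal terms at constant pressure. For this step I write down a barrier of 36.0 kcal/mol in enthalpy above the reactant at its lowest located minimum at ωB97M-V/def2-TZVP//B3LYP-D3(BJ)/def2-SVP in the gas phase. Going from electronic energy to enthalpy at B3LYP-D3(BJ)/def2-SVP in the gas phase lowers the barrier, counted from the reactant at its lowest located minimum, by 1.6 kcal/mol.

Now free energy, in its harmonic form. Here the step stands at a barrier of 40.4 kcal/mol in free energy (harmonic, 1 atm) above the reactant at its lowest located minimum at ωB97M-V/def2-TZVP//B3LYP-D3(BJ)/def2-SVP in the gas phase. Going from electronic energy to free energy (harmonic, 1 atm) at B3LYP-D3(BJ)/def2-SVP in the gas phase raises the barrier, counted from the reactant at its lowest located minimum, by 2.8 kcal/mol.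

I move on to the low modes and treat them after Grimme. That treatment yields a barrier of 38.7 kcal/mol in free energy (low modes after Grimme, 1 atm) above the reactant at its lowest located minimum at ωB97M-V/def2-TZVP//B3LYP-D3(BJ)/def2-SVP in the gas phase. Going from electronic energy to free energy (low modes after Grimme, 1 atm) at B3LYP-D3(BJ)/def2-SVP in the gas phase raises the barrier, counted from the reactant at its lowest located minimum, by 1.1 kcal/mol.

Last comes the standard state. I change it and keep each treatment of the low modes. The harmonic form carries a barrier of 40.4 kcal/mol in free energy (harmonic, 1 M) above the reactant at its lowest located minimum at ωB97M-V/def2-TZVP//B3LYP-D3(BJ)/def2-SVP in the gas phase. The Grimme treatment carries a barrier of 38.7 kcal/mol in free energy (low modes after Grimme, 1 M) above the reactant at its lowest located minimum at ωB97M-V/def2-TZVP//B3LYP-D3(BJ)/def2-SVP in the gas phase.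

One question remains: from where do I count? One molecule rearranges here, so I have no two partners to separate. Up to now I have counted from the reactant at its lowest located minimum. The path has a minimum at its reactant end, and that is a starting point of its own. Back in electronic energy, I write down a barrier of 37.5 kcal/mol in electronic energy above the minimum at the reactant end of the path at ωB97M-V/def2-TZVP//B3LYP-D3(BJ)/def2-SVP in the gas phase.

Where does the step lead? The path ends with a -3.3 kcal/mol reaction energy in electronic energy between the minima at the two ends of the path at ωB97M-V/def2-TZVP//B3LYP-D3(BJ)/def2-SVP in the gas phase. I note a -3.8 kcal/mol reaction energy in electronic energy between the minima at the two ends of the path at B3LYP-D3(BJ)/def2-SVP in the gas phase.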